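The reactant `C=[C:1](C/[C:3](O)=[C:4](/C)O)[OH:7]` carries three hydroxyl groups, one each on C1, C3 and C4, and each of these three carbons bears a double bond. C1 holds the hydroxyl oxygen O7 and a terminal methylene group joined by a double bond. A saturated carbon links C1 to C3, and C3 is double-bonded to C4, which also bears a methyl group. The product as drawn is `C=[C:1]1C[C@:3]1(O)[C:4](C)(O)[OH:7]`. This step is classed by the bonds that change in it: a carbon-carbon bond forms, a carbon-oxygen bond forms, a carbon-oxygen bond breaks and a carbon-carbon double bond becomes a single bond; the other members are steps that start from one molecule, taken from a public data set and computed anew, that share this pattern. The class takes in which changing bonds share an atom and leaves out all else in a structure; in size the members go up to 10 non-hydrogen atoms. Two bonds form and one breaks in this step. The C1-O7 bond breaks and the C4-O7 bond forms, and O7 changes its carbon partner from C1 to C4. The C3-C1 bond forms between two carbons already linked through the saturated carbon. The C3-C4 double bond drops to a single bond. At the saddle point the reacting atoms C1, C3, C4 and O7 form a ring of four atoms. New in the product is a three-membered carbon ring of C1, C3 and the saturated carbon. C1 now bears no oxygen, C3 is a stereocentre with its hydroxyl group and C4 as substituents, and C4 bears two hydroxyl groups and the methyl group. Both barriers count from the minimum at the reactant end of the path, at B3LYP-D3(BJ)/def2-SVP in the gas phase, with geometries and harmonic frequencies of that level; in this class one molecule passes through the saddle point. The zero-point energy is the vibrational energy left at absolute zero; the saddle point's share less the starting point's is added to the electronic barrier. For this step the calculation gives 86.1 kcal/mol in electronic energy and 83.5 kcal/mol with zero-point energy: its correction is -2.6 kcal/mol. Over 120 counted steps of the class: a median correction of -2.5 kcal/mol, -3.4 kcal/mol to -1.7 kcal/mol for four in five; this step's correction lies inside that range. An estimate for a further step of the class: its electronic barrier with 2.5 kcal/mol taken off, give or take 0.9 kcal/mol; at least four counted steps in five bear that out. On this step the rule predicts 83.6 kcal/mol, the calculation finds 83.5 kcal/mol, 0.1 kcal/mol away, inside the margin.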